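Across the step `C[N+:4]([B-:1](F)(F)[CH2:9][C:3](c1ccc(Cl)cc1)=[CH2:8])=[CH2:5]>>C[N:4]([B:1](F)F)[CH2:5][CH2:8][C:3](c1ccc(Cl)cc1)=[CH2:9]`, which bond has moved further by the saddle point, the one that forms or the one that breaks?

As drawn, from left to right, this step is a transfer of the allyl group from boron to the imine carbon within the adduct of an allylborane with an imine, over a ring of six, giving an aminoborane.

In the reactant, B1 carries two fluorines, a bond to N4 and a bond to the methylene carbon C9, with a negative formal charge on B1 and a positive one on N4. N4 bears a methyl group and is doubly bonded to the methylene carbon C5. C9 is attached to C3, which bears a chlorophenyl ring and a double bond to the methylene end C8. Reading across the drawing, C8-C5 forms and C9-B1 breaks. C3-C9 rises to a double bond, C8-C3 drops to a single bond, and N4-C5 drops to a single bond. The product carries neither formal charge.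

How long are the two reacting bonds at the saddle point, how far has each come, and where does that point lie between the two ends? How high is the climb, and where does the step end?

The reacting atoms form a ring of six atoms, a chair, and the optimised structure has C8-C5 at 2.11 Å and C9-B1 at 1.76 Å at the transition state. The ends of the path give the scale: C9-B1 measuring 1.65 Å at the reactant end of the path, and C8-C5 measuring 1.55 Å at the product end of the path.

The charges are IAO charges and the bond orders are of Wiberg's kind, in the IAO basis, at B3LYP-D3(BJ)/def2-SVP. The saddle point has a C8-C5 bond order of 0.42 at the transition state and a C9-B1 bond order of 0.67. C8-C5 stands at 40% of its change in bond order, and C9-B1 stands at 21% of its change in bond order. Along the path C9-B1 lags behind C8-C5. B1-N4, drawn single on both sides, shows a B1-N4 bond order of 0.82 at the transition state. The motion across the barrier is a single imaginary frequency of 287i cm-1. Of the stretching of the two forming and breaking bonds in the imaginary mode, C8-C5 makes up 89%. The saddle point is early, and the path runs in one stage.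

Now the energies. What follows is enthalpy at ωB97M-V/def2-TZVP on geometries from B3LYP-D3(BJ)/def2-SVP in the gas phase, with each barrier counted from the reactant at its lowest located minimum, wherever nothing else is named. In the calculation, level after level on the same structures (the saddle point and the minima on both sides, from B3LYP-D3(BJ)/def2-SVP), the barrier in enthalpy above the reactant at its lowest located minimum in the gas phase reads 2.9 kcal/mol at B3LYP-D3(BJ)/def2-SVP, 3.9 kcal/mol at B3LYP/6-31G(d), 2.0 kcal/mol at PBE0-D3(BJ)/def2-TZVP, 6.1 kcal/mol at ωB97X-D/6-311+G(d,p) and 6.3 kcal/mol at ωB97M-V/def2-TZVP. The step ends at a reaction energy of -23.6 kcal/mol at ωB97M-V/def2-TZVP//B3LYP-D3(BJ)/def2-SVP in the gas phase, in enthalpy, between the reactant and the product, each at its lowest located minimum.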